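`[CH2:3]=[O+:6][O-:8].C[C:5](C)=[CH:9]C=O>>C[C:5]1(C)[CH2:3][O:6][O:8][C@@H:9]1C=O`

`[CH2:3]=[O+:6][O-:8].CC(=O)O[CH:9]=[C:5](C)C>>CC(=O)O[C@H:9]1[O:8][O:6][CH2:3][C:5]1(C)C`

The pair shown is made of two reactions of a single class: each time, from left to right as drawn, a 1,3-dipolar cycloaddition of a carbonyl oxide to an alkene.

The one change between the two structures is the group on C9: the formyl member has a formyl group there, bonded through its carbon, and the acetoxy member has an acetoxy group, bonded through an oxygen. On the left-hand side of each reaction stand two separate molecules: the carbonyl oxide, a chain of C3, O6 and O8 with a positive charge on O6 and a negative charge on O8, and the alkene, with its double bond C5-C9. On the right-hand side stands one molecule, a five-membered ring of C3, C5, C9, O8 and O6, and the formal charges are gone. In both members the right-hand side has two bonds that the left-hand side lacks: C3-C5 is a new bond, and O8-C9 is a new bond. C3-O6 drops to a single bond, and C5-C9 drops to a single bond. The changed group stands directly on C9 on each side, so it sits on an atom whose bonds change. On the left-hand side that atom is an alkene carbon; on the right-hand side it is a ring carbon bonded to O8.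

In the solvent model no structure is relaxed again: reactants and products stand as optimised in the gas phase; the reaction energies compared are electronic ones, from the single level B3LYP-D3(BJ)/def2-SVP; one definition serves both members: right-hand side less left-hand side, taken between the separate, relaxed molecules of the two sides; which member has the lower, that is the more negative, reaction energy is said only for differences above 1.0 kcal/mol.

Taken in the gas phase, the reaction energy is -59.7 kcal/mol in the formyl member's case and -69.6 kcal/mol in the acetoxy member's: a difference of 9.9 kcal/mol, and the acetoxy member lies lower.

In a conductor-like polarizable continuum model of acetonitrile the formyl member shows a reaction energy of -54.4 kcal/mol, the acetoxy member one of -65.5 kcal/mol: the acetoxy member is lower in reaction energy by 11.1 kcal/mol.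

Run the acetoxy member's reaction forwards and the formyl member's backwards, on paper: the energy of that exchange is the acetoxy member's reaction energy less the formyl member's.

The step from the gas phase to the conductor-like model of acetonitrile changes the reaction energy of the formyl member by +5.3 kcal/mol and that of the acetoxy member by +4.1 kcal/mol; that takes the difference from -9.9 kcal/mol to -11.1 kcal/mol: a change of 1.2 kcal/mol.

In this class, where 196 pairs of 175 reactions are counted, one reaction energy shifts by 4.6 kcal/mol and a pair's difference by 0.6 kcal/mol (median sizes); in eight pairs out of ten the difference changes by 1.1 kcal/mol at most; 136 pairs can be ranked in the gas phase, and in the conductor-like model of acetonitrile the ranking is unchanged in 127, reversed in none and lost, as too close, in 9; this pair was itself counted for the class.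

For a pair of the class that was not counted, the difference in the gas phase is kept as the estimate in the conductor-like model of acetonitrile, with 1.1 kcal/mol either way covering eight cases out of ten; the ranking is kept in 127 of 136 ranked pairs; single reaction energies are shifted at least twice as much, 4.6 kcal/mol against 0.6 kcal/mol in the median; the accuracy of the continuum model is not what these counts test.

Held against that rule, this pair's difference changes by 1.2 kcal/mol, outside the rule's 1.1 kcal/mol; the acetoxy member stays the lower member, in the gas phase and in the conductor-like model of acetonitrile.

How often such an estimate holds was counted on some computed cases of the class; for further cases it may hold less often.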